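Two new carbon-carbon bonds have to be made in `Br/[CH:6]=[CH:5]/[CH:2]=[CH2:3].CCC(=O)/[CH:8]=[CH:7]\C>>CCC(=O)[C@@H:8]1[C@H:6](Br)[CH:5]=[CH:2][CH2:3][C@@H:7]1C`: C3-C7 and C6-C8. In the same step, C2-C5 rises to a double bond. C3-C2 drops to a single bond, C5-C6 drops to a single bond, and C7-C8 drops to a single bond. The step drawn here, read from left to right, is a Diels-Alder reaction. At the transition state the reacting atoms form a ring of six atoms; the arrangement is endo, with the propanoyl group as reference, and s-cis at the non-reacting carbonyl group on C8. How high does this saddle point stand above the two separated molecules? How does that height depend on the kind of energy quoted? And how does it depend on the level of theory for one fixed set of structures?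

Throughout, the level is ωB97M-V/def2-TZVP//B3LYP-D3(BJ)/def2-SVP in the gas phase, the energies are given in electronic energy and a barrier is counted from the separated molecules, unless something else is named. On that footing the calculation gives the step a barrier of 19.1 kcal/mol in electronic energy above the separated molecules at ωB97M-V/def2-TZVP//B3LYP-D3(BJ)/def2-SVP in the gas phase. This is the starting point for the other kinds of energy. Counting zero-point energy gives a barrier of 21.2 kcal/mol in electronic energy with zero-point energy above the separated molecules at ωB97M-V/def2-TZVP//B3LYP-D3(BJ)/def2-SVP in the gas phase. Enthalpy gives a barrier of 20.2 kcal/mol in enthalpy above the separated molecules at ωB97M-V/def2-TZVP//B3LYP-D3(BJ)/def2-SVP in the gas phase. The free energy of activation is the difference in free energy between the transition state and the separated reactants in their standard state. The harmonic treatment yields a barrier of 35.1 kcal/mol in free energy (harmonic, 1 atm) above the separated molecules at ωB97M-V/def2-TZVP//B3LYP-D3(BJ)/def2-SVP in the gas phase. Treating the low modes after Grimme gives a barrier of 35.6 kcal/mol in free energy (low modes after Grimme, 1 atm) above the separated molecules at ωB97M-V/def2-TZVP//B3LYP-D3(BJ)/def2-SVP in the gas phase. At the other standard state, the harmonic treatment reaches a barrier of 33.2 kcal/mol in free energy (harmonic, 1 M) above the separated molecules at ωB97M-V/def2-TZVP//B3LYP-D3(BJ)/def2-SVP in the gas phase. The Grimme treatment there reaches a barrier of 33.7 kcal/mol in free energy (low modes after Grimme, 1 M) above the separated molecules at ωB97M-V/def2-TZVP//B3LYP-D3(BJ)/def2-SVP in the gas phase.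

The next question concerns the level of theory, with the geometries held fixed. One set of structures, the saddle point and the minima on both sides as optimised at B3LYP-D3(BJ)/def2-SVP, gives a barrier in electronic energy above the separated molecules in the gas phase of 12.5 kcal/mol at B3LYP-D3(BJ)/def2-SVP, 16.4 kcal/mol at B3LYP-D3(BJ)/def2-TZVP, 15.5 kcal/mol at M06-2X/6-31G(d) and 19.1 kcal/mol at ωB97M-V/def2-TZVP. Against the geometry's own level, in electronic energy in the gas phase, the change from B3LYP-D3(BJ)/def2-SVP to B3LYP-D3(BJ)/def2-TZVP//B3LYP-D3(BJ)/def2-SVP raises the barrier, counted from the separated molecules, by 3.9 kcal/mol. In a parallel comparison, in electronic energy in the gas phase, the change from B3LYP-D3(BJ)/def2-SVP to M06-2X/6-31G(d)//B3LYP-D3(BJ)/def2-SVP raises the barrier, counted from the separated molecules, by 3.0 kcal/mol.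

The step leads to `CCC(=O)[C@@H:8]1[C@H:6](Br)[CH:5]=[CH:2][CH2:3][C@@H:7]1C`, a six-membered carbon ring with bromine on C6, the propanoyl group on C8 and a methyl group on C7. The step has a -35.2 kcal/mol reaction energy in electronic energy between the minima at the two ends of the path at ωB97M-V/def2-TZVP//B3LYP-D3(BJ)/def2-SVP in the gas phase. It shows a -31.2 kcal/mol reaction energy in electronic energy between the minima at the two ends of the path at B3LYP-D3(BJ)/def2-SVP in the gas phase.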